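The drawn structures already say a good deal. In `COc1cccc(/[CH:6]=[N+:8](/C)[O-:2])c1`, C6 carries one hydrogen and an aryl ring with a methoxy group in the meta position, and a double bond joins C6 to N8. N8 bears a methyl group and O2, with a formal positive charge on N8 and a formal negative charge on O2. In `[CH:1]#[C:5]C(F)F`, a triple bond joins C1 and C5: C1 is the terminal carbon and carries a hydrogen, and C5 carries the difluoromethyl group. With the reacting atoms labelled, the reaction as drawn is `COc1cccc(/[CH:6]=[N+:8](/C)[O-:2])c1.FC(F)[C:5]#[CH:1]>>COc1cccc([C@@H:6]2[N:8](C)[O:2][CH:1]=[C:5]2C(F)F)c1`. As drawn, from left to right, this step is a 1,3-dipolar cycloaddition of a nitrone to an alkyne.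

Two bonds form, C6-C5 and O2-C1. The drawing fixes which end meets which: O2 joins the terminal carbon C1, and C6 joins C5, the carbon with the difluoromethyl group. C6-N8 drops to a single bond. The product, `COc1cccc([C@H:6]2[C:5](C(F)F)=[CH:1][O:2][N:8]2C)c1`, contains a ring of five atoms. In that product C6 carries four different substituents, and a double bond remains between C5 and C1.

Two conventions apply throughout: unless something else is named, barriers are counted from the complex of the two partners and given in electronic energy, in the gas phase, at B3LYP-D3(BJ)/def2-SVP, and the bond orders are of Wiberg's kind, in the IAO basis and the charges are IAO charges. The drawing leaves three matters open, and they are taken in turn along the path from the reactant end.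

Where on the path does the transition state lie? 42% of the stretch of the path in which the bonds change lies before the transition state. There the atoms to look at are C6, C5, O2 and C1: 42% into the stretch of the path in which the bonds change, the electronic energy at B3LYP-D3(BJ)/def2-SVP in the gas phase stands at 15.2 kcal/mol above the complex of the two partners; C6-C5 is 2.25 Å long (bond order 0.29), O2-C1 is 2.00 Å long (0.38).

How high is the barrier? The calculation arrives at a barrier that comes to 15.2 kcal/mol above the complex of the two partners, in electronic energy at B3LYP-D3(BJ)/def2-SVP in the gas phase. Beside it stands a barrier that comes to 17.4 kcal/mol above the complex of the two partners, in electronic energy at ωB97M-V/def2-TZVP//B3LYP-D3(BJ)/def2-SVP in the gas phase.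

How far have the two forming bonds come at the transition state? Early or late is judged here by the bond orders: on average the two forming bonds have come 31% of their way at the transition state (early under 40%, late over 60%), which makes it early; the place on the way, in per cent of the stretch, is a second measure. The path runs in one stage.

Then the eye returns to C6-C5 and O2-C1: 96% into the stretch of the path in which the bonds change, the electronic energy at B3LYP-D3(BJ)/def2-SVP in the gas phase stands at 27.2 kcal/mol below the complex of the two partners; C6-C5 is 1.62 Å long (bond order 0.91), O2-C1 is 1.41 Å long (1.03). The path goes on beyond the point at 96% of that stretch: the energy there is still 14.5 kcal/mol above the minimum at the product end of the path. For the whole step the calculation finds a reaction energy that comes to -41.7 kcal/mol between the minima at the two ends of the path, in electronic energy at B3LYP-D3(BJ)/def2-SVP in the gas phase.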